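Let us read the groups off the reacting atoms in the reaction as drawn, `CO[c:2]1o[cH:3][cH:4][cH:7]1.Fc1c(F)c(F)c(C[CH:8]=[O:9])c(F)c1F>>CO[C@:2]12O[C@H:3]([CH:4]=[CH:7]1)[C@H:8](Cc1c(F)c(F)c(F)c(F)c1F)[O:9]2`. On the left stands a five-membered furan ring. Its carbon C2 carries a methoxy group and sits next to the ring oxygen, and C3, on the other side of that oxygen, carries only hydrogen. The partner is an aldehyde: C8 bears hydrogen, the double bond to O9 and a methylene group, and that methylene group leads on to a pentafluorophenyl ring. Reading across the arrow, C3-C8 forms and C2-O9 forms. C3-C4 drops to a single bond, C7-C2 drops to a single bond and C8-O9 drops to a single bond, while C4-C7 rises to a double bond. On the right, C2 holds three oxygens.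

As drawn, from left to right, this step is a hetero-Diels-Alder reaction of a diene with a heterodienophile.

From these structures one would expect the methoxy group to make the furan an electron-rich diene and to push electron density onto C3. The forecaster reasoned that C3 should reach for the electrophilic carbon C8. The forecaster thought that the pentafluorophenyl ring should sharpen the aldehyde somewhat through induction alone. It reasoned that two penalties should stand against these factors. The furan would have to surrender its aromatic stabilization, and a carbonyl pi bond would have to be sacrificed. The forecaster expected the new orthoester carbon to recover only part of that loss. The forecaster judged that a moderately activated aldehyde and an aromatic diene should set the barrier, and that the same penalties should set the reaction energy.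

Now for numbers: the level is ωB97M-V/def2-TZVP//B3LYP-D3(BJ)/def2-SVP in the gas phase, the energies are given in electronic energy and a barrier is counted from the separated molecules, unless something else is named. The reacting atoms form a ring of six atoms at the transition state, in the endo arrangement. The bare electronic energy comes first, and the calculation finds a barrier that comes to 13.2 kcal/mol above the separated molecules, in electronic energy at ωB97M-V/def2-TZVP//B3LYP-D3(BJ)/def2-SVP in the gas phase. The blind forecast of 26.0 kcal/mol for the barrier in electronic energy above the separated molecules at ωB97M-V/def2-TZVP//B3LYP-D3(BJ)/def2-SVP in the gas phase proved 12.8 kcal/mol too high.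

Let us go through the kinds of energy one at a time. Next on the board stands a barrier that comes to 15.3 kcal/mol above the separated molecules, in electronic energy with zero-point energy at ωB97M-V/def2-TZVP//B3LYP-D3(BJ)/def2-SVP in the gas phase. The enthalpy of activation is the heat content of the saddle point minus that of the separated molecules, which takes in the electronic energy, the zero-point energy, the thermal energy of motion and the pressure-volume term. For this quantity we write down a barrier that comes to 14.4 kcal/mol above the separated molecules, in enthalpy at ωB97M-V/def2-TZVP//B3LYP-D3(BJ)/def2-SVP in the gas phase. Free energy is the next line, and here we have a barrier that comes to 29.9 kcal/mol above the separated molecules, in free energy (harmonic, 1 atm) at ωB97M-V/def2-TZVP//B3LYP-D3(BJ)/def2-SVP in the gas phase. A new treatment of the low modes brings us to a barrier that comes to 30.5 kcal/mol above the separated molecules, in free energy (low modes after Grimme, 1 atm) at ωB97M-V/def2-TZVP//B3LYP-D3(BJ)/def2-SVP in the gas phase. The standard state comes last, and the harmonic line now reads as a barrier that comes to 28.0 kcal/mol above the separated molecules, in free energy (harmonic, 1 M) at ωB97M-V/def2-TZVP//B3LYP-D3(BJ)/def2-SVP in the gas phase. The Grimme line ends on a barrier that comes to 28.6 kcal/mol above the separated molecules, in free energy (low modes after Grimme, 1 M) at ωB97M-V/def2-TZVP//B3LYP-D3(BJ)/def2-SVP in the gas phase.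

Now, where does the step lead? The path closes with a reaction energy of -0.4 kcal/mol between the minima at the two ends of the path, in electronic energy at ωB97M-V/def2-TZVP//B3LYP-D3(BJ)/def2-SVP in the gas phase. The geometry level has a reaction energy of 6.1 kcal/mol between the minima at the two ends of the path, in electronic energy at B3LYP-D3(BJ)/def2-SVP in the gas phase. We also note a reaction energy of -7.1 kcal/mol between the separate, relaxed molecules of the two sides, in electronic energy at ωB97M-V/def2-TZVP//B3LYP-D3(BJ)/def2-SVP in the gas phase. The blind forecast of -6.0 kcal/mol for the reaction energy in electronic energy between the separate, relaxed molecules of the two sides at ωB97M-V/def2-TZVP//B3LYP-D3(BJ)/def2-SVP in the gas phase proved 1.1 kcal/mol too high, which counts as a hit.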